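Which bonds change in `C[CH:5]=[C:7]=O.C1C[CH:6]=[CH:9]1>>C[C@H:5]1[C:7](=O)[C@H:9]2CC[C@@H:6]12`, and what does the calculation give for the barrier of this step? As drawn, from left to right, this step is a [2+2] cycloaddition of a ketene with an alkene to a cyclobutanone. The bonds to be made are C5-C6 and C7-C9, and as drawn no bond is broken outright: C5-C7 drops to a single bond, and C9-C6 drops to a single bond. The ketene `C[CH:5]=[C:7]=O` reacts through C5 and C7. C5 carries a methyl group and one hydrogen, and C7 carries the oxygen. The alkene `[CH:6]1=[CH:9]CC1` is a ring of four carbons with C6 and C9 as its doubly bonded pair, and each of these two atoms carries one hydrogen and one ring methylene group. In the product `C[C@H:5]1[C:7](=O)[C@H:9]2CC[C@H:6]21`, C5, C7, C9 and C6 make up a new four-membered ring, with C7 as the ketone carbon between C5 and C9. This ring shares C9-C6 with the four-membered ring of the alkene. The drawing fixes the configuration at C5, C6 and C9. The geometries are those optimised in the gas phase, and a solvent model enters by single-point energies on them; barriers are told in electronic energy, at B3LYP-D3(BJ)/def2-SVP; as its zero a barrier has the separated molecules. From the gas phase to a conductor-like polarizable continuum model of toluene this step's barrier goes from 29.1 kcal/mol to 26.8 kcal/mol; the shift with the change of medium is -2.3 kcal/mol. Across the 79 steps counted in this class, the barrier shifts by a median of -1.7 kcal/mol, in eight of ten steps by -3.1 kcal/mol to -0.9 kcal/mol; this step is one of the counted; it lies within that span. If a further step of this class is in question, to get the barrier in the conductor-like model of toluene, take 1.7 kcal/mol off the one in the gas phase; the margin that goes with the estimate is 1.4 kcal/mol, the farthest that the span runs from its median; the margin is as wide as the shift scatters in the class and says nothing of a model's accuracy; more than half of the median shift is margin here (1.4 kcal/mol of 1.7 kcal/mol): the direction carries to a further step, the size much less so. This step's barrier by the rule is 29.1 kcal/mol less 1.7 kcal/mol, which is 27.4 kcal/mol; computed in the conductor-like model of toluene, the barrier is 26.8 kcal/mol, a distance of 0.6 kcal/mol, inside the margin; the barrier in the gas phase, left as it is, lies 2.3 kcal/mol from the value computed in the conductor-like model of toluene.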